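`[C-:12]#[O+:9].C[CH:4](C)/[CH:5]=[CH:13]\N>>C[CH:4](C)[CH:13](N)[CH:5]=[C:12]=[O:9]` is the first reaction of this case, and `C#C[CH2:3][NH:6][CH:1]=[O:10]>>[H]/[N:6]=[CH:1]/[O:10][CH2:3]C#C` is the second reaction. Do two barriers keep their order, and the distance between them, when the count moves from electronic energy to free energy?

The first reaction has two molecules on its left side. One is carbon monoxide, `[C-:12]#[O+:9]`, drawn with a triple bond between C12 and O9, a negative formal charge on the carbon and a positive one on the oxygen. The other is `C[CH:4](C)/[CH:5]=[CH:13]\N`, an enamine of five carbon atoms. Its carbon-carbon double bond joins C5 and C13. C13 carries a primary amino group and one hydrogen. C5 carries one hydrogen and the isopropyl group, whose central carbon is C4. The amino group and the isopropyl group are drawn on the same side of the double bond.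

Two bonds form and one breaks. C5-C12 forms, which ties the carbon of carbon monoxide to the alkene carbon that held the isopropyl group. C4-C5 breaks and C13-C4 forms, and the isopropyl group passes from C5 to its neighbour C13. C13-C5 drops to a single bond. The carbon-oxygen bond, drawn triple in carbon monoxide, is drawn double in the product, and both formal charges are gone. The product `C[CH:4](C)[CH:13](N)[CH:5]=[C:12]=[O:9]` is a single molecule, a ketene. C5, C12 and O9 stand in a row joined by two double bonds, and C5 keeps its hydrogen. C13 is now a saturated carbon that bears the amino group, the isopropyl group, one hydrogen and the ketene unit. New at the end are this cumulated unit and a carbon with four different substituents at C13.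

The second reaction has one molecule on each side. The reactant `C#C[CH2:3][NH:6][CH:1]=[O:10]` is a secondary formamide. N6 carries one hydrogen, the formyl carbon C1 and the methylene carbon C3. C1 carries its own hydrogen and the carbonyl oxygen O10. C3 leads on to a terminal alkyne, and the substituent on nitrogen is thus a propargyl group.

One bond forms and one breaks. N6-C3 breaks and O10-C3 forms, and the propargyl group moves from the nitrogen to the oxygen of the amide unit. C1-N6 rises to a double bond. O10-C1 drops to a single bond. At the transition state the reacting atoms C3, N6, C1 and O10 form a ring of four atoms. The product `[H]/[N:6]=[CH:1]/[O:10][CH2:3]C#C` is an ester of formimidic acid. N6 keeps its hydrogen and is now an imine nitrogen, O10 is an ether-type oxygen between C1 and C3, and the alkyne stands unchanged on both sides of the arrow.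

Read side by side, the drawings have several things in common. In each, a group attached through a saturated carbon leaves one atom and arrives at another within the same molecule, with its own skeleton intact. In each, a double bond next to the migrating group is redrawn, and the nitrogen keeps every hydrogen it had. The drawings also part in many respects. One migration runs from carbon to carbon between direct neighbours, the other from nitrogen to oxygen across an intervening carbon. One takes up a small molecule and ends in a cumulated system, the other is an isomerisation of an amide. The charges drawn on carbon monoxide have no counterpart in the formamide, and the alkyne has none in the enamine. What do the five kinds of energy make of each barrier, and at which step does each barrier move?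

On the count of molecules and on hydrogen, the first reaction starts from two molecules, the second reaction from one; in neither is a hydrogen among the atoms whose bonds form or break.

The level is ωB97M-V/def2-TZVP on geometries from B3LYP-D3(BJ)/def2-SVP in the gas phase throughout; the first reaction's barriers are counted from the separated molecules, the second's from the minimum at the reactant end of the path. Zero-point and thermal terms come from the frequencies at B3LYP-D3(BJ)/def2-SVP, at 298.15 K.

The first reaction's barrier in kcal/mol: electronic energy 85.3; with zero-point energy 85.4; enthalpy 84.5; free energy (harmonic, 1 atm) 95.7; free energy (low modes after Grimme, 1 M) 93.9. For the second reaction, in kcal/mol: 72.4 in electronic energy, 69.5 with zero-point energy, 69.5 as an enthalpy, 69.8 as a free energy (harmonic, 1 atm), 69.6 as a free energy (low modes after Grimme, 1 M).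

For the step that brings in zero-point energy, the calculation finds that zero-point energy shifts the second reaction's barrier by -2.9 kcal/mol and the first reaction's by +0.1 kcal/mol; 3.0 kcal/mol lies between the two steps, and the lower one is the second reaction's. Among the steps of each series, the largest single step in size is the entropy term in the first reaction, +11.2 kcal/mol, and zero-point energy in the second, -2.9 kcal/mol. Next comes the step out of the enthalpy: from enthalpy to free energy (harmonic, 1 atm) the first reaction's barrier shifts by +11.2 kcal/mol and the second reaction's by +0.3 kcal/mol; 10.9 kcal/mol lies between the two steps, and the higher one is the first reaction's.

At 298.15 K a move of the standard state from 1 atm to 1 M takes 1.9 kcal/mol (RT ln 24.46) off a free-energy barrier where two molecules become one saddle point, as in the first reaction; where one species goes in, as in the second reaction, it changes nothing.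

On order and distance, the first reaction's barrier is the higher in both: by 12.9 kcal/mol in electronic energy and by 24.3 kcal/mol in free energy (low modes after Grimme, 1 M), a gap wider by 11.4 kcal/mol. Set against other computed pairs, the step from enthalpy to free energy is the higher for the reaction from two molecules, as in 100 of 100 pairs of this kind. At the saddle point the two partners are one structure: what were free motions of two whole molecules are vibrations of one; that costs entropy, and so free energy at 298.15 K.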